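`[CH:3]#[N+:5][NH-:4].CCOC(=O)[CH:7]=[C:8](C)C`

The ester group sits on C7 of the alkene `CCOC(=O)[CH:7]=[C:8](C)C`, and C8 at the other end of the double bond carries two methyl groups. The partner `[CH:3]#[N+:5][NH-:4]` bears one hydrogen on C3 and one on N4, with N5 between them holding the formal positive charge and N4 the negative one. The reaction as drawn is `[CH:3]#[N+:5][NH-:4].CCOC(=O)[CH:7]=[C:8](C)C>>CCOC(=O)[C@@H:7]1[CH:3]=[N:5][NH:4][C:8]1(C)C`. The bonds C3-C7 and N4-C8 form, C3-N5 drops from a triple to a double bond, and C7-C8 drops to a single bond. The product carries a five-membered ring. The step drawn here, read from left to right, is a 1,3-dipolar cycloaddition of a nitrile imine to an alkene.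

What should one have expected from these structures? The forecaster judged the pairing of the two molecules to be electronically reasonable. It reasoned that the ester on C7 should take up charge as C3 came near. The forecaster expected the two methyl groups on C8 to hinder the approach of N4 and so add to the barrier of a simple alkene. For the energy of the whole step, the forecaster reasoned that a high-energy dipole and a carbon-carbon pi bond would give way to two new single bonds, and that the methyl groups and the ester would trim the energy released.

How high is the saddle point? The level is ωB97M-V/def2-TZVP//B3LYP-D3(BJ)/def2-SVP in the gas phase, the energies are given in electronic energy and a barrier is counted from the separated molecules, unless something else is named. The calculation finds a 6.7 kcal/mol barrier in electronic energy above the separated molecules at ωB97M-V/def2-TZVP//B3LYP-D3(BJ)/def2-SVP in the gas phase. The blind forecast of 12.5 kcal/mol for the barrier in electronic energy above the separated molecules at ωB97M-V/def2-TZVP//B3LYP-D3(BJ)/def2-SVP in the gas phase lies 5.8 kcal/mol over the calculated value.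

What happens to that barrier as the kind of energy changes? Zero-point energy brings an 8.1 kcal/mol barrier in electronic energy with zero-point energy above the separated molecules at ωB97M-V/def2-TZVP//B3LYP-D3(BJ)/def2-SVP in the gas phase. Enthalpy comes next, with a 7.4 kcal/mol barrier in enthalpy above the separated molecules at ωB97M-V/def2-TZVP//B3LYP-D3(BJ)/def2-SVP in the gas phase. The step to free energy yields a 20.2 kcal/mol barrier in free energy (harmonic, 1 atm) above the separated molecules at ωB97M-V/def2-TZVP//B3LYP-D3(BJ)/def2-SVP in the gas phase. A change of standard state gives an 18.3 kcal/mol barrier in free energy (harmonic, 1 M) above the separated molecules at ωB97M-V/def2-TZVP//B3LYP-D3(BJ)/def2-SVP in the gas phase.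

In the treatment of low modes after Grimme, each vibration's entropy lies between that of a harmonic oscillator and that of a free rotor, closer to the rotor the softer the vibration, while zero-point energy and enthalpy stay harmonic. This treatment yields a 20.5 kcal/mol barrier in free energy (low modes after Grimme, 1 atm) above the separated molecules at ωB97M-V/def2-TZVP//B3LYP-D3(BJ)/def2-SVP in the gas phase. With the other standard state, the figure is an 18.6 kcal/mol barrier in free energy (low modes after Grimme, 1 M) above the separated molecules at ωB97M-V/def2-TZVP//B3LYP-D3(BJ)/def2-SVP in the gas phase.

What does the method do when the structures stay fixed? Level after level on the same structures (the saddle point and the minima on both sides, from B3LYP-D3(BJ)/def2-SVP), the barrier in electronic energy above the separated molecules in the gas phase reads 3.6 kcal/mol at B3LYP-D3(BJ)/def2-SVP, 2.9 kcal/mol at B3LYP-D3(BJ)/6-31G(d), 8.1 kcal/mol at M06-2X/def2-TZVP, 3.1 kcal/mol at PBE0-D3(BJ)/def2-SVP and 6.7 kcal/mol at ωB97M-V/def2-TZVP. Taken one at a time, going from B3LYP-D3(BJ)/def2-SVP to M06-2X/def2-TZVP//B3LYP-D3(BJ)/def2-SVP, in electronic energy in the gas phase, raises the barrier, counted from the separated molecules, by 4.5 kcal/mol. In the same way, going from B3LYP-D3(BJ)/def2-SVP to B3LYP-D3(BJ)/6-31G(d)//B3LYP-D3(BJ)/def2-SVP, in electronic energy in the gas phase, moves the barrier, counted from the separated molecules, by 0.7 kcal/mol: the two values count as about the same. The third comparison is this: going from B3LYP-D3(BJ)/def2-SVP to PBE0-D3(BJ)/def2-SVP//B3LYP-D3(BJ)/def2-SVP, in electronic energy in the gas phase, moves the barrier, counted from the separated molecules, by 0.5 kcal/mol: the two values count as about the same.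

What does a surrounding continuum add? For acetonitrile, the barrier, counted from the separated molecules, rises by 2.3 kcal/mol on the way from the gas phase into a conductor-like polarizable continuum model of acetonitrile, at B3LYP-D3(BJ)/def2-SVP, in electronic energy, and the barrier, counted from the separated molecules, rises by 1.4 kcal/mol on the way from the gas phase into the SMD (solvation model based on density) continuum model of acetonitrile, at B3LYP-D3(BJ)/def2-SVP, in electronic energy. For toluene, the barrier, counted from the separated molecules, rises by 1.3 kcal/mol on the way from the gas phase into a conductor-like polarizable continuum model of toluene, at B3LYP-D3(BJ)/def2-SVP, in electronic energy, and the barrier, counted from the separated molecules, moves by 0.4 kcal/mol on the way from the gas phase into the SMD (solvation model based on density) continuum model of toluene, at B3LYP-D3(BJ)/def2-SVP, in electronic energy: the two values count as about the same.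

Where does the step lead? The path ends with a reaction energy of -59.0 kcal/mol in electronic energy between the minima at the two ends of the path at ωB97M-V/def2-TZVP//B3LYP-D3(BJ)/def2-SVP in the gas phase. The starting level shows a reaction energy of -49.5 kcal/mol in electronic energy between the minima at the two ends of the path at B3LYP-D3(BJ)/def2-SVP in the gas phase. A second count gives a reaction energy of -65.9 kcal/mol in electronic energy between the separate, relaxed molecules of the two sides at ωB97M-V/def2-TZVP//B3LYP-D3(BJ)/def2-SVP in the gas phase. The blind forecast of -50.0 kcal/mol for the reaction energy in electronic energy between the separate, relaxed molecules of the two sides at ωB97M-V/def2-TZVP//B3LYP-D3(BJ)/def2-SVP in the gas phase lies 15.9 kcal/mol over the calculated value.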